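Start with the bonds you have to make and break in this reaction: `[CH:9]#[CH:2].COC(=O)C[S:8][OH:4]>>COC(=O)C[S@:8]([CH:2]=[CH2:9])=[O:4]`. C9-H4 has to form, C2-S8 has to form, and O4-H4 has to break. Now walk through the drawing with me. On the left of the arrow you have `[CH:9]#[CH:2]`, in which C9 and C2 are joined by a triple bond and each carries one hydrogen of its own. Its partner is `COC(=O)C[S:8][OH:4]`. Look at the sulfur there: S8 bears O4, O4 bears H4, and on its other side S8 bears a methylene carbon, which leads on to the methyl ester. Now cross the arrow to `[CH2:9]=[CH:2][S@:8](=[O:4])CC(=O)OC`. You find C2 bonded to S8, and you find the former H4 on C9, next to the hydrogen that C9 had already, which leaves C9 as a methylene end. C9-C2 is drawn triple on the left and double on the right, and O4-S8 single on the left and double on the right. O4 stays on S8 throughout the drawing, and S8 now has three neighbours: C2, O4 and the methylene carbon. So H4 has to travel from O4 to C9, and the sulfur has to take up C2, all in the same step. The step drawn here, read from left to right, is a syn addition of a sulfenic acid to an alkyne over five centres, giving the vinyl sulfoxide.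

Now you want numbers, so two conventions come in. The setting, unless another is named: electronic energy, B3LYP-D3(BJ)/def2-SVP, the gas phase, with a barrier measured from the complex of the two partners. The bond orders are of Wiberg's kind, in the IAO basis. How high is the climb from that complex? The calculation gives a barrier of 17.0 kcal/mol in electronic energy above the complex of the two partners at B3LYP-D3(BJ)/def2-SVP in the gas phase. Beside it stands a barrier of 20.6 kcal/mol in electronic energy above the complex of the two partners at ωB97M-V/def2-TZVP//B3LYP-D3(BJ)/def2-SVP in the gas phase. How far have the bonds come when you stand at the top of that climb? The three forming and breaking bonds have made 40% of their change in bond order at the transition state, on average: by that measure (under 40% early, over 60% late) it is central; where it lies on the way, in per cent of the stretch, is another measure. Along the path the bonds change in one stage.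

Where on the path does the transition state lie? The transition state is reached at 48% of the stretch of the path in which the bonds change. Put your eye on C9-H4, C2-S8 and O4-H4 at that saddle point: once 48% of the stretch of the path in which the bonds change lies behind, the electronic energy at B3LYP-D3(BJ)/def2-SVP in the gas phase has come to 17.0 kcal/mol above the complex of the two partners; C9-H4 measures 1.44 Å (bond order 0.37), C2-S8 measures 2.38 Å (0.39), O4-H4 measures 1.17 Å (0.51). Now carry on along the path with the same three bonds, C9-H4, C2-S8 and O4-H4, in view: once 100% of that stretch lies behind, the energy has come to -12.3 kcal/mol; C9-H4 measures 1.10 Å (bond order 0.90), C2-S8 measures 1.95 Å (0.81), O4-H4 measures 2.01 Å (0.04). Mind you, the point at 100% of that stretch is not the path's end: its energy stands 6.2 kcal/mol above the minimum at the product end of the path. The full step comes out with a -18.5 kcal/mol reaction energy in electronic energy between the minima at the two ends of the path at B3LYP-D3(BJ)/def2-SVP in the gas phase.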